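The bonds to be made and the bonds to be broken can be read from the drawing: `CC(=O)N(C)[CH2:1][CH2:9][Se@@:7](C)=[O:4]>>CC(=O)N(C)[CH:1]=[CH2:9].C[Se:7][OH:4]`. The step drawn here, read from left to right, is a selenoxide syn elimination. On the product side H1-O4 is new, and H1-C1 and C9-Se7 are gone. C1-C9 rises to a double bond. The starting material `CC(=O)N(C)[CH2:1][CH2:9][Se@@:7](C)=[O:4]` is an acetamide whose nitrogen carries a methyl group and a two-carbon chain, and the other end of that chain is bonded to selenium. C1 is the chain carbon on the amide nitrogen; it carries H1 and one further hydrogen. C9 is the chain carbon on Se7 and carries two hydrogens. Se7 holds C9, a methyl group and O4, with O4 drawn double-bonded to it, and Se7 is drawn as a stereocentre. H1 passes from C1 to O4. Two molecules stand on the right. The alkene `[CH2:9]=[CH:1]N(C)C(C)=O` is the same amide with a vinyl group on nitrogen in place of the chain, and C9 is its methylene end. The other product, `C[Se:7][OH:4]`, is a small selenium compound: Se7 bears its methyl group and is singly bonded to O4, which now carries the former H1. Reaction energies are differences between the separate, relaxed molecules of the two sides; the comparison is of electronic energies in the gas phase; the two levels differ in how the energy is computed, not in the structures: the geometries are those of B3LYP-D3(BJ)/def2-SVP. This step's reaction energy is -6.5 kcal/mol at M06-2X/def2-TZVP and -4.8 kcal/mol at ωB97M-V/def2-TZVP, a shift of +1.7 kcal/mol. Among the 99 steps counted for this class, the median shift is +1.0 kcal/mol, with eight of ten between +0.6 kcal/mol and +1.4 kcal/mol; this step, one of those counted, lies over that span. With a further step of this class in hand, the class's rule gives that step's reaction energy at ωB97M-V/def2-TZVP as the one at M06-2X/def2-TZVP plus 1.0 kcal/mol; 0.4 kcal/mol is the margin, as far as that span reaches from the median; what the margin covers is the shift's spread among the counted steps, not the error of either level. Applied to this step, the rule turns -6.5 kcal/mol into -5.5 kcal/mol (plus 1.0 kcal/mol); the value computed at ωB97M-V/def2-TZVP is -4.8 kcal/mol; the difference, 0.7 kcal/mol, is outside the margin.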